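`C[c:7]1o[n:2](C)[c:1](=[O:8])[cH:3]1`

Which distance at the transition state goes along with the barrier when the group on C7 changes from methyl to amino?

Two structures to keep side by side: `C[c:7]1[cH:3][c:1](=[O:8])[n:2](C)o1` carries the methyl group on C7, and `C[n:2]1o[c:7](N)[cH:3][c:1]1=[O:8]` carries the amino group there. Everything else is shared. Both are five-membered rings. Walking round the ring: C7, the ring oxygen, N2, C1, C3, and back to C7. N2 bears a methyl group of its own, and C1 bears O8 as a carbonyl oxygen.

The step for the methyl member: `C[c:7]1o[n:2](C)[c:1](=[O:8])[cH:3]1>>C[C:7]1([CH:3]=[C:1]=[O:8])O[N:2]1C`. For the amino member: `C[n:2]1o[c:7](N)[cH:3][c:1]1=[O:8]>>C[N:2]1O[C:7]1(N)[CH:3]=[C:1]=[O:8]`. Reading off the drawings, N2-C7 forms and N2-C1 breaks. N2 swaps its carbon partner, moving from C1 across the ring to C7, while the ring oxygen stays on both N2 and C7. Each product holds a three-membered ring. The chain of C3, C1 and O8 hangs off C7 as a side arm, with C1 drawn between two double bonds. The varied group sits directly on C7, an atom that gains a bond in this step.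

Open points: how high is the barrier in each member? How far has each of the two bonds come at the transition state? Where does the step end?

Energies now. The level is ωB97M-V/def2-TZVP//B3LYP-D3(BJ)/def2-SVP in the gas phase and the energies are given in electronic energy, unless something else is named; a barrier is counted from the minimum at the reactant end of the path. In the calculation, from the methyl member to the amino member the barrier in electronic energy above the minimum at the reactant end of the path at ωB97M-V/def2-TZVP//B3LYP-D3(BJ)/def2-SVP in the gas phase goes down by 15.3 kcal/mol, from 87.8 kcal/mol to 72.5 kcal/mol.

On to the transition states, one bond at a time. The group sits on C7. The bond to ask about next is N2-C7. How long is it in each member? In the optimised structures, N2-C7 at the transition state of the methyl member, 1.94 Å, and that bond at the transition state of the amino member, 1.92 Å, are about the same. Now for bond orders. Bond orders are Wiberg bond orders in the IAO basis, at B3LYP-D3(BJ)/def2-SVP. For that same bond, the share of its change in bond order that N2-C7 has made at the transition state of the amino member, 38%, is smaller than that at the transition state of the methyl member, 52%.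

N2-C1 is the bond that breaks. How far has it come? N2-C1 has made 95% of its change in bond order at the transition state of the methyl member, and N2-C1 has made 90% of its change in bond order at the transition state of the amino member. Within each member, which of the two bonds has come further? At the transition state of the methyl member, N2-C1 is further along than N2-C7, and at the transition state of the amino member, N2-C7 is less advanced than N2-C1. Placed on the path as a whole, the transition state is late in both members.

Where does the step end? From the computed minima, the reaction energy in electronic energy between the minima at the two ends of the path at ωB97M-V/def2-TZVP//B3LYP-D3(BJ)/def2-SVP in the gas phase for the methyl member, 43.7 kcal/mol, is lower than that for the amino member, 45.9 kcal/mol.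

Back to N2-C1 for its distance. In the computed geometries, N2-C1 at the transition state of the amino member, 2.56 Å, is shorter than that bond at the transition state of the methyl member, 2.62 Å.

Does the barrier go along with the N2-C1 distance at the transition state?

In this pair the lower barrier in electronic energy above the minimum at the reactant end of the path at ωB97M-V/def2-TZVP//B3LYP-D3(BJ)/def2-SVP in the gas phase goes with the shorter N2-C1 distance at the transition state.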